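`COC(OC)[C:3]#[N+:1][CH-:9][C:7](OC)=[O:8]`

You have one bond to make here, C3-O8, and no bond to break outright, and the reaction stands in one line: `COC(OC)[C:3]#[N+:1][CH-:9][C:7](OC)=[O:8]>>COC(OC)[c:3]1[o:8][c:7](OC)[cH:9][n:1]1`. As drawn, from left to right, this step is a ring closure of a C-acyl nitrile ylide to an oxazole. What are you looking at on the left? C3 carries the dimethoxymethyl group and is joined by a triple bond to N1, which bears the formal positive charge. N1 is bonded to C9, a carbon with one hydrogen and the formal negative charge. C9 is bonded to C7, the carbon of the ester group, and C7 holds a methoxy group and the carbonyl oxygen O8. Where does O8 have to reach? To C3, at the other end of that chain. And what happens to the bonds in between? C3-N1 drops to a double bond. C9-C7 rises to a double bond. C7-O8 drops to a single bond. What is new on the right? A five-membered oxazole ring of C3, N1, C9, C7 and O8, with no formal charge left on N1 or C9; C3 now bears O8 beside N1 and the dimethoxymethyl group, and O8 now links C3 to C7. Both barriers start from the reactant at its lowest located minimum; B3LYP-D3(BJ)/def2-SVP is the level of geometries, harmonic frequencies and energies alike; the gas is ideal, 1 atm, 298.15 K; in this class one molecule passes through the saddle point. To the electronic barrier are added the changes in zero-point energy and thermal enthalpy and the entropy term, which is minus the temperature times the change in entropy. This step shows 9.6 kcal/mol as electronic barrier and 10.8 kcal/mol in free energy, hence a correction of +1.2 kcal/mol. +1.8 kcal/mol is the entropy term by itself: translation and nearly all rotation of the single molecule carry through to the saddle point unchanged. 54 steps of the class are counted: their median correction is +0.9 kcal/mol, and four of five run from 0.0 kcal/mol to +1.6 kcal/mol; this step's correction lies inside that range. Once 0.9 kcal/mol was added, the electronic barrier came within the margin, 0.9 kcal/mol, of the barrier in free energy in at least four of five counted steps; estimate a further step likewise. On this step the rule predicts 10.5 kcal/mol, the calculation finds 10.8 kcal/mol, 0.3 kcal/mol away, inside the margin.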